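Two bonds have to be made in `O=C(C(F)(F)F)[C:5]#[N+:2][S-:9].C1C[C:7](=[O:3])CCO1>>O=C(C(F)(F)F)[C:5]1=[N:2][S:9][C:7]2(CCOCC2)[O:3]1`, C5-O3 and S9-C7, and none of the bonds drawn on the left is broken outright. The step drawn here, read from left to right, is a 1,3-dipolar cycloaddition of a nitrile sulfide to a carbonyl group. The nitrile sulfide `O=C([C:5]#[N+:2][S-:9])C(F)(F)F` is built on the three-atom chain C5, N2, S9: C5 is triply bonded to N2, N2 carries a formal positive charge, and S9, bonded to N2, carries a formal negative charge. The remaining substituent on C5 is a trifluoroacetyl group, a carbonyl group whose carbon bears the trifluoromethyl group. This carbonyl group is drawn unchanged on both sides of the arrow. The partner, `[O:3]=[C:7]1CCOCC1`, is a six-membered cyclic ketone with one oxygen atom in its ring. C7 is its carbonyl carbon, double bonded to O3, and two methylene groups separate C7 from the ring oxygen on either side. The pairing as drawn joins the carbon end of the chain, C5, to O3, and the sulfur end, S9, to C7. Both atoms of the ketone's carbonyl group thereby acquire a new bond, and O3-C7 drops to a single bond. Within the chain, C5-N2 drops to a double bond, and the formal charges on N2 and S9 are gone. The product `O=C([C:5]1=[N:2][S:9][C:7]2(CCOCC2)[O:3]1)C(F)(F)F` holds a new five-membered ring of C5, N2, S9, C7 and O3. C7 is a spiro centre shared with the six-membered ring and now bears O3, S9 and two ring methylene groups, while C5 bears the trifluoroacetyl group beside N2 and O3. Gas phase, electronic energies, barriers from the separated molecules; the geometries come from B3LYP-D3(BJ)/def2-SVP. From M06-2X/def2-TZVP to ωB97M-V/def2-TZVP this step's barrier goes from 9.6 kcal/mol to 7.2 kcal/mol: by -2.4 kcal/mol. Eight of ten of the 42 steps of its class computed alike show a move between -2.5 kcal/mol and -1.4 kcal/mol, with a median of -1.9 kcal/mol: this step lies inside that span. Add the class's median to a barrier at M06-2X/def2-TZVP: in eight of ten or more of these steps the sum lay within 0.6 kcal/mol of the barrier at ωB97M-V/def2-TZVP; on a next step of the class allow for as much. For this step too the sum came within the allowance: 7.7 kcal/mol, 0.5 kcal/mol from its barrier at ωB97M-V/def2-TZVP; with nothing added the two barriers lie 2.4 kcal/mol apart; this step is one of the 42 steps counted.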